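`C=C/[CH:8]=[C:3](c1cccc([N+](=O)[O-])c1)\[CH:5]=[CH:4]/[CH3:2]>>C=C[CH2:8]/[C:3](c1cccc([N+](=O)[O-])c1)=[CH:5]\[CH:4]=[CH2:2]`

`C=C/[CH:8]=[C:3](CC)\[CH:5]=[CH:4]/[CH3:2]>>C=C[CH2:8]/[C:3](CC)=[CH:5]\[CH:4]=[CH2:2]`

Taken from left to right as drawn, the one reaction is a [1,5]-sigmatropic hydrogen shift and so is the other.

Both reactions share one carbon skeleton: an open chain of seven carbons, with three double bonds on each side of the arrow and one substituent on C3. On the left-hand side of each reaction, one end of the chain is a methyl carbon, C2, which carries H2. The other end is a vinyl group on C8, and the double bonds alternate with single bonds from that vinyl group as far as C4. On the right-hand side, the vinyl group stands on a saturated carbon, C8, and two alternating double bonds lead from C3 out to a methylene end at C2.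

For the 3-nitrophenyl member and the ethyl member alike, the right-hand side has the H2-C8 bond, and the H2-C2 bond is gone. C2-C4 rises to a double bond, and so does C5-C3. C4-C5 drops to a single bond, and so does C3-C8.

The one group that changes is the substituent on C3. The 3-nitrophenyl member has a benzene ring there, joined through a ring carbon, and the ethyl member has an ethyl group, joined through its methylene carbon. On each side of each reaction that group stands directly on C3, an atom whose bonds change. The ring's nitro group lies further off from those atoms, at the meta position.

Structures are not part of the comparison: reactants and products are those optimised at B3LYP-D3(BJ)/def2-SVP for both levels; the reaction energies compared are electronic ones, for the gas phase; for both members the reaction energy is taken between the reactant and the product, each at its lowest located minimum, right-hand side less left-hand side; a difference of 1.0 kcal/mol or less is too close to call; above that, the lower reaction energy is the more negative or less positive one.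

Taken at B3LYP-D3(BJ)/def2-SVP, the reaction energy is 5.4 kcal/mol in the 3-nitrophenyl member's case and 4.3 kcal/mol in the ethyl member's; the difference comes to 1.1 kcal/mol, and the lower value belongs to the ethyl member.

The 3-nitrophenyl member has a reaction energy of 3.8 kcal/mol at ωB97M-V/def2-TZVP, the ethyl member one of 3.3 kcal/mol; the two differ by 0.5 kcal/mol: too close to call.

The difference, the ethyl member's reaction energy less the 3-nitrophenyl member's, is what a formal exchange would cost or give: the ethyl member's reaction forwards together with the 3-nitrophenyl member's backwards.

From B3LYP-D3(BJ)/def2-SVP to ωB97M-V/def2-TZVP, -1.6 kcal/mol is the shift of the 3-nitrophenyl member's reaction energy and -1.0 kcal/mol that of the ethyl member's; the difference between the two changes by 0.6 kcal/mol, from -1.1 kcal/mol to -0.5 kcal/mol.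

In this class, where 146 pairs of 105 reactions are counted, a pair's difference changes by a median of 0.7 kcal/mol, against 1.9 kcal/mol for a reaction energy alone, both as sizes; in eight pairs out of ten the change is 1.6 kcal/mol or less; 81 pairs can be ranked at B3LYP-D3(BJ)/def2-SVP, and at ωB97M-V/def2-TZVP the ranking is unchanged in 57, reversed in none and lost, as too close, in 24; that count includes this pair.

For one more pair from the class, carry the difference at B3LYP-D3(BJ)/def2-SVP over unchanged; eight times out of ten the difference at ωB97M-V/def2-TZVP lies within 1.6 kcal/mol of that; of the 81 ranked pairs the ranking survives in 57; for a single reaction energy the median shift is 1.9 kcal/mol, two times the difference's 0.7 kcal/mol or more; the counts compare one setting with the other and give no verdict on either level.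

In this pair the difference changes by 0.6 kcal/mol, within the rule's 1.6 kcal/mol; and a ranking is possible at B3LYP-D3(BJ)/def2-SVP (the ethyl member lower) but not at ωB97M-V/def2-TZVP.

How often such an estimate holds was counted on some computed cases of the class; for further cases it may hold less often.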